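`N#C[C:3]1(C#N)[CH2:1][N:9]1c1ccc(OC(F)(F)F)cc1`

How long is the C3-C1 bond at the transition state of this step? The reaction as drawn is `N#C[C:3]1(C#N)[CH2:1][N:9]1c1ccc(OC(F)(F)F)cc1>>N#C[C-:3](C#N)[N+:9](c1ccc(OC(F)(F)F)cc1)=[CH2:1]`. As drawn, from left to right, this step is a ring opening of an aziridine to an azomethine ylide.

The reactant contains a three-membered ring. Its atoms are C3, C1 and N9. C3 carries two cyano groups, C1 is a methylene carbon, and N9 carries a benzene ring with a trifluoromethoxy group para to the nitrogen. Reading across the arrow, C3-C1 breaks, and the ring is gone in the product. N9-C1 rises to a double bond. No new bond forms between separate atoms, and C3 stays attached to N9. The product is drawn with a formal negative charge on C3 and a formal positive charge on N9.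

Two questions about the transition state follow from this drawing. How much of the breaking bond remains there, and how much double-bond character has N9-C1 acquired? The optimised structures have C3-C1 measuring 1.52 Å at the reactant end of the path and C3-C1 measuring 2.01 Å at the transition state. Charges are IAO charges and bond orders are Wiberg bond orders in the IAO basis, at B3LYP-D3(BJ)/def2-SVP. The calculation finds a bond order of 0.51 for C3-C1 at the transition state and a bond order of 1.23 for N9-C1. C3-C1 has made 58% of its change in bond order.

Where between reactant and product does this point lie? This is a central transition state. Does the path pass through one stage or several? The path has a single stage.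

The drawn product places negative charge on C3, so the charges on the two atoms of the breaking bond are worth comparing. Does C3 take up electrons on the way to the transition state? The calculation assigns C3 with a charge of 0.05 e at the reactant end of the path and C3 with a charge of -0.04 e at the transition state. The other end of the bond has C1 with a charge of -0.12 e at the reactant end of the path and C1 with a charge of -0.10 e at the transition state.

What remains is the energy of the step: how high is the barrier, and where does the path end? Unless something else is named, an energy here is an electronic energy at ωB97M-V/def2-TZVP on geometries from B3LYP-D3(BJ)/def2-SVP in the gas phase, and a barrier is counted from the minimum at the reactant end of the path. The step carries a 32.7 kcal/mol barrier in electronic energy above the minimum at the reactant end of the path at ωB97M-V/def2-TZVP//B3LYP-D3(BJ)/def2-SVP in the gas phase. It closes with a 6.7 kcal/mol reaction energy in electronic energy between the minima at the two ends of the path at ωB97M-V/def2-TZVP//B3LYP-D3(BJ)/def2-SVP in the gas phase.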